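In `C/[CH:1]=[CH:7]\[CH2:5][O:6]/[CH:3]=[CH:8]/Cc1ccccc1` a methyl group stands on C1, a carbon of the cis double bond C7-C1, and a benzyl group stands on C8, a carbon of the double bond C8-C3. C3 carries O6, and the methylene C5 links O6 to C7. The step as drawn is `C/[CH:1]=[CH:7]\[CH2:5][O:6]/[CH:3]=[CH:8]/Cc1ccccc1>>C[C@@H:1]([CH:7]=[CH2:5])[C@@H:8](Cc1ccccc1)[CH:3]=[O:6]`.

The step drawn here, read from left to right, is a Claisen-type [3,3]-sigmatropic rearrangement of an allyl vinyl or allyl aryl ether, sulfide or amine.

C8-C1 forms and O6-C5 breaks. C3-O6 and C5-C7 each rise to a double bond, while C8-C3 and C7-C1 drop to single bonds. In the calculated transition state the reacting atoms form a ring of six atoms, with a boat shape.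

The forecaster reasoned that six atoms would share one cyclic array of electrons. It thought that the methyl on C1 and the benzyl on C8 would raise the barrier slightly at the bond-forming ends. It reasoned that both groups would also stabilise those ends, so that their net effect should stay small. It expected the oxygen on C3 to lower the barrier relative to an all-carbon analogue. The forecaster pictured the boat as easing the cis methyl group on C1 and expected a boat penalty below the usual one. It expected a boat barrier somewhat above the chair value for an alkyl-substituted allyl vinyl ether.

The forecaster argued that a strong carbon-oxygen double bond and a carbon-carbon single bond should replace a weak carbon-oxygen single bond and a carbon-carbon double bond. It thought that the terminal vinyl group and the two adjacent stereocentres would cost something, but it expected carbonyl formation to dominate and the step to run downhill.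

What follows is electronic energy at ωB97M-V/def2-TZVP on geometries from B3LYP-D3(BJ)/def2-SVP in the gas phase, with each barrier counted from the reactant at its lowest located minimum, wherever nothing else is named. The calculation places the saddle point at a barrier of 37.6 kcal/mol at ωB97M-V/def2-TZVP//B3LYP-D3(BJ)/def2-SVP in the gas phase, in electronic energy, above the reactant at its lowest located minimum. The blind forecast of 32.0 kcal/mol for the barrier in electronic energy above the reactant at its lowest located minimum at ωB97M-V/def2-TZVP//B3LYP-D3(BJ)/def2-SVP in the gas phase was 5.6 kcal/mol too low.

Zero-point energy is the vibrational energy that a molecule retains even in its lowest state. Adding this term gives a barrier of 35.7 kcal/mol at ωB97M-V/def2-TZVP//B3LYP-D3(BJ)/def2-SVP in the gas phase, in electronic energy with zero-point energy, above the reactant at its lowest located minimum. Enthalpy brings a barrier of 35.4 kcal/mol at ωB97M-V/def2-TZVP//B3LYP-D3(BJ)/def2-SVP in the gas phase, in enthalpy, above the reactant at its lowest located minimum. Free energy comes next, with a barrier of 36.7 kcal/mol at ωB97M-V/def2-TZVP//B3LYP-D3(BJ)/def2-SVP in the gas phase, in free energy (harmonic, 1 atm), above the reactant at its lowest located minimum. The barrier, counted from the reactant at its lowest located minimum, moves by 0.9 kcal/mol when free energy (harmonic, 1 atm) takes the place of electronic energy at B3LYP-D3(BJ)/def2-SVP in the gas phase: the two values count as about the same. The treatment of the low modes gives a barrier of 36.3 kcal/mol at ωB97M-V/def2-TZVP//B3LYP-D3(BJ)/def2-SVP in the gas phase, in free energy (low modes after Grimme, 1 atm), above the reactant at its lowest located minimum. For the other standard state the harmonic treatment gives a barrier of 36.7 kcal/mol at ωB97M-V/def2-TZVP//B3LYP-D3(BJ)/def2-SVP in the gas phase, in free energy (harmonic, 1 M), above the reactant at its lowest located minimum. In that state the low-mode treatment gives a barrier of 36.3 kcal/mol at ωB97M-V/def2-TZVP//B3LYP-D3(BJ)/def2-SVP in the gas phase, in free energy (low modes after Grimme, 1 M), above the reactant at its lowest located minimum.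

A second starting point lies on the path itself, with a barrier of 37.6 kcal/mol at ωB97M-V/def2-TZVP//B3LYP-D3(BJ)/def2-SVP in the gas phase, in electronic energy, above the minimum at the reactant end of the path.

The step shows a reaction energy of -12.8 kcal/mol at ωB97M-V/def2-TZVP//B3LYP-D3(BJ)/def2-SVP in the gas phase, in electronic energy, between the minima at the two ends of the path. The geometry level shows a reaction energy of -10.5 kcal/mol at B3LYP-D3(BJ)/def2-SVP in the gas phase, in electronic energy, between the minima at the two ends of the path. The step also shows a reaction energy of -15.3 kcal/mol at ωB97M-V/def2-TZVP//B3LYP-D3(BJ)/def2-SVP in the gas phase, in electronic energy, between the reactant and the product, each at its lowest located minimum. The blind forecast of -16.0 kcal/mol for the reaction energy in electronic energy between the reactant and the product, each at its lowest located minimum at ωB97M-V/def2-TZVP//B3LYP-D3(BJ)/def2-SVP in the gas phase was 0.7 kcal/mol too low, which counts as a hit.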